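Question: in the step `C1CO[B:9]([CH2:3][CH:1]=[CH2:5])O1.c1csc([CH:8]=[O:4])c1>>c1csc([C@H:8]([CH2:5][CH:1]=[CH2:3])[O:4][B:9]2OCCO2)c1`, which bonds change between which atoms, and what stands at each reacting atom?

B9 sits in a five-membered ring, bonded to two ring oxygen atoms that a two-carbon bridge joins, and its third bond runs to C3. C3 is the methylene carbon of an allyl group: it is joined to C1, and C1 carries a double bond to the terminal methylene carbon C5. The second molecule carries its aldehyde group on the thiophene ring, at the ring carbon next to sulfur; C8 of that group bears one hydrogen and a double bond to O4.

As drawn, from left to right, this step is an allylboration of an aldehyde.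

Two bonds form and one breaks. C5-C8 forms, and it joins the terminal carbon of the allyl group to the aldehyde carbon. B9-O4 forms and C3-B9 breaks: boron passes from C3 to O4. In the allyl unit, C1-C3 rises to a double bond and C5-C1 drops to a single bond, and C3 is the terminal methylene carbon in the product. O4-C8 drops to a single bond. In the product, C8 bears hydrogen, the thiophene ring, C5 and O4, and it is drawn as a stereocentre with a defined configuration. At the saddle point, B9, C3, C1, C5, C8 and O4 form a ring of six atoms, a chair.

The barriers told here are electronic energies, all at B3LYP-D3(BJ)/def2-SVP; barriers are heights above the separated molecules; a solvent model enters by single points alone, on the geometries optimised in the gas phase. From the gas phase to a conductor-like polarizable continuum model of toluene this step's barrier goes from 3.2 kcal/mol to 4.0 kcal/mol, and the shift is +0.8 kcal/mol. With 56 steps of this class counted, a median shift of +0.7 kcal/mol is found, and a span of +0.4 kcal/mol to +1.3 kcal/mol for eight of ten; this step is one of the counted; it lies within that span. Turning to a further step of this class, the barrier in the conductor-like model of toluene is estimated as the one in the gas phase plus 0.7 kcal/mol; the margin on that is 0.6 kcal/mol, the farthest that the span runs from its median; the margin speaks of the shift alone and leaves open whether the continuum model is right; at 0.6 kcal/mol the margin is over half of the median's 0.7 kcal/mol: the rule says which way the barrier shifts rather than how far. This step's barrier by the rule is 3.2 kcal/mol plus 0.7 kcal/mol, which is 3.9 kcal/mol; in the conductor-like model of toluene the calculation finds 4.0 kcal/mol, and that leaves 0.1 kcal/mol, inside the margin; the barrier in the gas phase, left as it is, lies 0.8 kcal/mol from the value computed in the conductor-like model of toluene. This step's gas-phase barrier is better taken from ωB97M-V/def2-TZVP, which on the same geometries gives 10.8 kcal/mol.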